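We have one bond to make and one to break on the board, `C([C@@H]1OCCc2c1ccs2)C[N:7](Cc1cc2c(cc1)OCCO2)CCC[CH2:1][Br:8]>>[Br-:8].s1c2CCO[C@@H](CC[N+:7]3(Cc4ccc5c(c4)OCCO5)[CH2:1]CCC3)c2cc1`: C1-N7 forms and Br8-C1 breaks. The change drawn is a displacement of bromide by an amine of the same chain, which closes a ring.

Let us read the groups around the reacting atoms. C1 is a methylene carbon holding Br8, and three further methylene groups link it to N7. N7 carries two other groups: a methylene joined to a benzene ring that is fused to a ring with two oxygens, and a two-carbon chain reaching the stereocentre beside the thiophene ring. In the product N7 bears a formal positive charge and four carbons, and Br8 stands alone as bromide. The new ring is five-membered.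

What do we want to know? How long are the two bonds at the transition state, how high does the barrier lie, and where does the step finish?

Our reference for the breaking bond is Br8-C1 at 1.96 Å in the path's first minimum. For the new bond, we have C1-N7 measuring 1.51 Å in the path's last minimum. Between these two pictures, the optimised structure has 2.06 Å for C1-N7 and 2.46 Å for Br8-C1 in the transition structure.

How far has each bond changed there? For that question, GFN2-xTB gave the Wiberg bond orders. The calculation yields a bond order of 0.31 for C1-N7 at the saddle next to a bond order of 0.57 for Br8-C1.

Now we turn to the energies. Both energies and geometries were taken from the neural network potential OrbMol v2. For what comes next, gas-phase free energy (Grimme's treatment of low modes, at 298 K and 1 atm) is meant, counted from the reactant-side minimum, except where stated. Our step has a barrier that comes to 21.6 kcal/mol. The balance of the step is a reaction energy that comes to -1.1 kcal/mol from start to end of the path, the products staying together as an ion pair. One starting conformer stands behind the barrier. The potential aims to copy ωB97M-V with def2-TZVPD.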